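The forecaster could see the drawn structures, the bonds that change, the level of theory and the medium; no computed energy, length or bond order was available to it. The reactant `N[c:5]1[n:3][cH:4][cH:7][o:6]1` is a five-membered ring in which O6 joins C5 and C7, N3 joins C5 and C4, and C4 is bonded to C7. C5 carries the amino group, C7 carries H7, and C4 carries a hydrogen of its own. The products are `[CH2:4]=[C:7]=[O:6]` and `N[C:5]#[N:3]`. Reading one side against the other gives the list of changes. C5-O6 breaks and N3-C4 breaks, which cuts the ring into a fragment of C4, C7 and O6 and a fragment of C5, N3 and the amino group. C7-H7 breaks and C4-H7 forms, which makes C4 a methylene end and leaves C7 as the central carbon between C4 and O6. The whole step is `N[c:5]1[n:3][cH:4][cH:7][o:6]1>>[CH2:4]=[C:7]=[O:6].N[C:5]#[N:3]`.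

The forecaster reasoned that the cyclic stabilisation of the ring would have to be given up entirely. It argued that two ring bonds and a carbon-hydrogen bond would be lost with only partial repayment from the new pi bonds, which it thought would be complete only at the product end. The forecaster judged the help of the amino group to the emerging cyanamide fragment to be small against that cost. A barrier of the kind that belongs to thermal ring fragmentations with a hydrogen migration was therefore expected. The forecaster thought that the shift of the hydrogen to the neighbouring carbon would need a three-centre arrangement, and that such a shift would usually come only once the ring had largely opened. The transition state should then be product-like. The ring carbon-oxygen bond was expected to be very long there, and the forecaster pictured the old carbon-hydrogen bond as stretched beyond a normal bond but with the transfer still incomplete.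

The calculation locates a saddle point at which the reacting atoms form a ring of six atoms. The geometry comes before the energy, starting with the bond between C5 and O6. The optimised reactant has a C5-O6 distance of 1.35 Å at the reactant end of the path, and the saddle point has a C5-O6 distance of 2.90 Å at the transition state. For this ring bond, the forecast of 1.95 Å for C5-O6 came out 0.95 Å too short. The other ring bond goes from an N3-C4 distance of 1.39 Å at the reactant end of the path to an N3-C4 distance of 2.21 Å at the transition state. The hydrogen is the next question. Its old bond starts from a C7-H7 distance of 1.08 Å at the reactant end of the path and stands at a C7-H7 distance of 1.21 Å at the transition state. The forecast of 1.35 Å for C7-H7 came out 0.14 Å too long, which counts as a hit. The contact to its new carbon shows a C4-H7 distance of 1.64 Å, to be set beside a C4-H7 distance of 1.09 Å at the product end of the path.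

How far has each bond come electronically? A word on the measures: the charges are IAO charges and the bond orders are of Wiberg's kind, in the IAO basis, at B3LYP-D3(BJ)/def2-SVP. Of the two ring bonds, C5-O6 has made 98% of its change in bond order at the transition state, and N3-C4 has made 83% of its change in bond order. Of the two bonds to H7, C7-H7 has made 36% of its change in bond order, and C4-H7 has made 26% of its change in bond order. Across the two groups, at the transition state, C5-O6 is further along than C7-H7, and at the transition state, N3-C4 is further along than C4-H7. The bonds that only change their order show a C7-O6 bond order of 1.67 at the transition state and a C5-N3 bond order of 2.65. The unevenness is expressed by a synchronicity of 0.67 at the transition state. For the set as a whole, on average the four forming and breaking bonds stand at 61% of their change in bond order at the transition state. On the position of the saddle point along the path, the blind forecast that the transition state would be late holds: this is a late transition state.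

The energies remain, and their convention is this: barriers are counted from the minimum at the reactant end of the path; unless something else is named they are given in electronic energy, in the gas phase, at ωB97M-V/def2-TZVP//B3LYP-D3(BJ)/def2-SVP. Between reactant and the pair of products the computation finds a reaction energy of 28.5 kcal/mol in electronic energy between the minima at the two ends of the path at ωB97M-V/def2-TZVP//B3LYP-D3(BJ)/def2-SVP in the gas phase. The climb to the saddle point is a barrier in electronic energy above the minimum at the reactant end of the path at ωB97M-V/def2-TZVP//B3LYP-D3(BJ)/def2-SVP in the gas phase that comes to 93.2 kcal/mol. Against that height, the blind forecast of 78.0 kcal/mol for the barrier in electronic energy above the minimum at the reactant end of the path at ωB97M-V/def2-TZVP//B3LYP-D3(BJ)/def2-SVP in the gas phase came out 15.2 kcal/mol too low.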